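`CN(C)C(=O)c1cc[n:7][c:1]([N:4]=[N+:9]=[N-:2])c1`

Which bonds have to be made and broken at N7, N2 and their neighbours in `CN(C)C(=O)c1cc[n:7][c:1]([N:4]=[N+:9]=[N-:2])c1>>CN(C)C(=O)c1cc[n:7]2[c:1](c1)[n:4][n:9][n:2]2`?

The step drawn here, read from left to right, is an azide-tetrazole ring closure.

One new bond has to be made, N7-N2, and the drawing shows none that has to be broken outright. On the left stands a pyridine with two substituents. N7 is its ring nitrogen and carries no substituent. C1, the ring carbon next to N7, carries the azide group through N4, and the chain continues from N4 through N9 to the end atom N2. N9 bears a formal positive charge and N2 a formal negative one. The dimethylamide group stands on the ring carbon opposite N7. On the right stands a bicyclic molecule with no formal charges. It consists of a five-membered tetrazole ring of four nitrogens and one carbon, fused to a six-membered ring. N7 now has three bonds, to its two ring neighbours and to N2, and N2 has two neighbours, N9 and N7. C1 and N7 are the atoms shared by both rings. C1-N4 gains double-bond character in the new ring.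

All energies are electronic energies in the gas phase; a reaction energy is the difference between the reactant and the product, each at its lowest located minimum; the geometries come from B3LYP-D3(BJ)/def2-SVP and stay the same at both levels. This step's reaction energy is 0.8 kcal/mol at B3LYP-D3(BJ)/def2-SVP and -4.7 kcal/mol at ωB97M-V/def2-TZVP: the reaction energy shifts by -5.5 kcal/mol; the reaction energy's sign turns between the two levels. For this class (401 counted steps), the median shift is -5.7 kcal/mol and eight of ten fall between -6.2 kcal/mol and -5.1 kcal/mol; this step is among those counted and lies inside that span. As to a further step of the class, the reaction energy at ωB97M-V/def2-TZVP is estimated as the one at B3LYP-D3(BJ)/def2-SVP less 5.7 kcal/mol; 0.6 kcal/mol is the margin (how far that span reaches from its median); such a margin covers the move from one level to the other and says nothing of the error left at the second. On this step: 0.8 kcal/mol less 5.7 kcal/mol gives -4.9 kcal/mol, against -4.7 kcal/mol at ωB97M-V/def2-TZVP, a gap of 0.2 kcal/mol, inside the margin.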